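How high is the barrier for closing the ring in this step, what do two levels of theory make of it, and what allowance do I take to a next step of the same class?

Let us begin with the drawing, `C[C:9](C)=[N:3]/[CH:2]=[C:4](\C)O>>C[C:9]1(C)[N:3]=[CH:2][C:4]1(C)O`, and look at the groups on the reacting atoms. C9, at one end of the chain, bears two methyl groups and a double bond to N3. N3 is joined to C2 by a single bond. C2 bears one hydrogen and a double bond to C4. C4, at the other end, bears a methyl group and a hydroxyl group. A carbon-carbon bond forms, a carbon-nitrogen single bond becomes a double bond, a carbon-carbon double bond becomes a single bond and a carbon-nitrogen double bond becomes a single bond: this step and the other members of its class, steps that start from one molecule, taken from a public data set and computed anew, share this pattern of bonds. The sorting looks at the changing bonds and at which of them share an atom, at nothing beyond in the molecule; the members hold up to 10 non-hydrogen atoms. The reactant is one open-chain molecule, and the two end carbons of its chain are the atoms that meet. The new bond C4-C9 forms between them, joining the carbon with the hydroxyl group to the carbon with the two methyl groups. Inside the chain, C2-N3 rises to a double bond, C4-C2 drops to a single bond and C9-N3 drops to a single bond. The product, `C[C:4]1(O)[CH:2]=[N:3][C:9]1(C)C`, holds a new four-membered ring of C9, N3, C2 and C4, with one double bond in it, and C4 and C9 now each bear four non-hydrogen atoms. Electronic energies in the gas phase, barriers from the minimum at the reactant end of the path; both levels on geometries from B3LYP-D3(BJ)/def2-SVP. The barrier of this step: 41.6 kcal/mol at B3LYP-D3(BJ)/def2-SVP; 40.9 kcal/mol at ωB97M-V/def2-TZVP; the move, -0.7 kcal/mol. In its class, 289 steps computed alike, the same change comes to -0.8 kcal/mol in the median and to between -3.4 kcal/mol and +0.7 kcal/mol in eight of ten: this step lies inside that span. A median move of -0.8 kcal/mol against an allowance of 2.6 kcal/mol: on a next step of this class computed alike the median settles little; the barrier at B3LYP-D3(BJ)/def2-SVP with the median added came within that allowance of the barrier at ωB97M-V/def2-TZVP in eight of ten or more of these steps. This step's own barriers, 41.6 kcal/mol at B3LYP-D3(BJ)/def2-SVP and 40.9 kcal/mol at ωB97M-V/def2-TZVP, differ by 0.7 kcal/mol; the class's median added gives a sum of 40.8 kcal/mol, 0.1 kcal/mol away: within the allowance. This step is itself among the 289 steps counted.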